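The vinyl member: `C=C/[CH:8]=[N+:6](/C)[O-:4].N#C[C:5](C#N)=[CH2:1]>>C=C[C@H:8]1[N:6](C)[O:4][C:5](C#N)(C#N)[CH2:1]1`. The methyl member: `C/[CH:8]=[N+:6](/C)[O-:4].N#C[C:5](C#N)=[CH2:1]>>C[C@H:8]1[N:6](C)[O:4][C:5](C#N)(C#N)[CH2:1]1`. Taken from left to right as drawn, each of the two reactions is a 1,3-dipolar cycloaddition of a nitrone to an alkene.

Same in both: the alkene on the left-hand side, its methylene end C1 double-bonded to C5, with two cyano groups on C5. Same too is the heart of the nitrone, a double bond between C8 and N6, with N6 carrying a methyl group and O4. N6 has the positive formal charge and O4 the negative one. Note to self: that methyl group on N6 is in both members and is not the group that varies. Each left-hand side is two molecules. Each right-hand side is one molecule, with a five-membered ring running C8, N6, O4, C5, C1 and back to C8. Two bonds are new on the right: C8-C1 and O4-C5. C8-N6 drops to a single bond, and C1-C5 drops to a single bond. The formal charges on N6 and O4 are gone. The one group that changes is on C8: vinyl in the vinyl member, methyl in the methyl member. So it stands directly on an atom whose bonds change. On the left-hand side that atom is the double-bonded carbon of the nitrone; on the right-hand side it is the ring carbon joined to N6 and C1.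

Lower means more negative or less positive, and a lower member is named only where the two differ by more than 1.0 kcal/mol; structures are not part of the comparison: reactants and products are those optimised at B3LYP-D3(BJ)/def2-SVP for both levels; one definition serves both members: right-hand side less left-hand side, taken between the separate, relaxed molecules of the two sides; what is compared throughout is the electronic reaction energy in the gas phase.

For the reaction energy at B3LYP-D3(BJ)/def2-SVP the calculation returns -14.5 kcal/mol for the vinyl member and -21.9 kcal/mol for the methyl member: the methyl member is lower in reaction energy by 7.4 kcal/mol.

At B3LYP-D3(BJ)/def2-TZVP, -8.7 kcal/mol is computed as the reaction energy of the vinyl member, -15.5 kcal/mol as that of the methyl member: a difference of 6.8 kcal/mol, and the methyl member lies lower.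

The difference, the methyl member's reaction energy less the vinyl member's, is what a formal exchange would cost or give: the methyl member's reaction forwards together with the vinyl member's backwards.

From B3LYP-D3(BJ)/def2-SVP to B3LYP-D3(BJ)/def2-TZVP, +5.8 kcal/mol is the shift of the vinyl member's reaction energy and +6.4 kcal/mol that of the methyl member's: the difference goes from -7.4 kcal/mol to -6.8 kcal/mol, a change of 0.6 kcal/mol.

For 542 counted pairs from 654 reactions of the class, one reaction energy shifts by 7.4 kcal/mol and a pair's difference by 0.6 kcal/mol (median sizes); in eight pairs out of ten the difference changes by 1.2 kcal/mol at most; of 389 pairs with a lower member at B3LYP-D3(BJ)/def2-SVP, that member is still the lower at B3LYP-D3(BJ)/def2-TZVP in 358, the other one in none, and the call is too close in 31; the pairs counted for the class include this pair.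

In the case of one more pair from this class, the difference at B3LYP-D3(BJ)/def2-SVP serves as the estimate at B3LYP-D3(BJ)/def2-TZVP, to within 1.2 kcal/mol eight times out of ten; in 358 of the 389 ranked pairs the lower member stays the same; single reaction energies are shifted at least twice as much, 7.4 kcal/mol against 0.6 kcal/mol in the median; whether either level is right in itself, these counts do not say.

In this pair the difference changes by 0.6 kcal/mol, within the rule's 1.2 kcal/mol; at B3LYP-D3(BJ)/def2-SVP as at B3LYP-D3(BJ)/def2-TZVP, the lower reaction energy belongs to the methyl member.

How often such an estimate holds was counted on some computed cases of the class; for further cases it may hold less often.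

With the geometries unchanged, a better level, ωB97M-V/def2-TZVP, gives reaction energies of -22.7 kcal/mol for the vinyl member and -27.6 kcal/mol for the methyl member.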